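What could the forecaster see, and what was hidden from it? It had the two drawn structures, `COC(=O)[CH:1]=[O:9]` and `COC([O-])=[C+:1][OH:9]`, the list of bonds that change, and the method to be used. No energy, no length and no bond order lay before it. Everything else had to be reasoned out.

The drawing alone already says a good deal. C1 carries H1 and is doubly bonded to O9; on its other side sits the ester group. In the product the former H1 stands on O9. The O9-H1 bond forms and the C1-H1 bond breaks. The hydrogen passes between two atoms that are themselves bonded, and so the reacting atoms C1, H1 and O9 form a ring of three atoms at the transition state.

How high would the barrier be? The forecaster reasoned that the hydrogen would be poorly bonded to both partners while it bridges them. It expected the ester group to stabilise the product and to bring the barrier down somewhat. The barrier should still, in the forecaster's view, reflect a strong bond being largely given up.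

Where would the hydrogen sit at the saddle point? The forecaster expected the bond to carbon to be stretched well beyond its normal length. It expected the new bond to oxygen to be fairly short already, so that the hydrogen would lie almost evenly between the two heavy atoms. The forecaster judged the step to be strongly energy-consuming, and it concluded that the transition state would be late.

Now the calculation, question by question. What has to be known about the course of the path before any single structure is examined? Here the path runs in one stage. There is thus a single saddle point to look at.

The geometry comes next, and the breaking bond needs a reference value. The optimised reactant has C1-H1 at 1.12 Å at the reactant end of the path. At the top of the path the same bond appears as C1-H1 at 1.25 Å at the transition state. The forecast of 1.25 Å for C1-H1 came out exactly right, which counts as a hit.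

What of the bond to oxygen? The saddle point shows O9-H1 at 1.19 Å, and the finished bond is found as O9-H1 at 0.97 Å at the product end of the path. For this distance, the blind forecast of 1.23 Å for O9-H1 at the transition state came out 0.04 Å too long, which counts as a hit.

Lengths alone do not say how much bonding there is, and a second measure is needed. A word on definitions: the bond orders are of Wiberg's kind, in the IAO basis and the charges are IAO charges. By that measure the saddle point has a bond order of 0.48 for C1-H1 at the transition state and a bond order of 0.34 for O9-H1. The bond between the two heavy atoms is part of the ring as well, and the computed structure has a bond order of 1.78 for C1-O9. How is the charge spread while the hydrogen is in transit? The migrating atom carries 0.11 e on H1 at the reactant end of the path and 0.39 e on H1 at the transition state. The carbon it leaves has 0.22 e on C1 at the reactant end of the path and 0.00 e on C1 at the transition state.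

How much of the whole change do these bond orders stand for? Counted against both ends of the path, C1-H1 has made 46% of its change in bond order, and O9-H1 has made 36% of its change in bond order. As a single figure, the two forming and breaking bonds have made 41% of their change in bond order on average. On the position of the saddle point along the path: the blind forecast that the transition state would be late does not hold: the saddle point is central.

What remains is the energy, and a convention must be fixed before any value means something: energies are given in electronic energy at B3LYP-D3(BJ)/def2-SVP in the gas phase, unless something else is named, and a barrier is counted from the minimum at the reactant end of the path. How much does the product end cost? The two minima are separated by a 51.4 kcal/mol reaction energy in electronic energy between the minima at the two ends of the path at B3LYP-D3(BJ)/def2-SVP in the gas phase. Does the height of the saddle point depend on the functional chosen? One check on the same structures yields a barrier in electronic energy above the minimum at the reactant end of the path at ωB97M-V/def2-TZVP//B3LYP-D3(BJ)/def2-SVP in the gas phase that comes to 84.6 kcal/mol. A second one yields a barrier in electronic energy above the minimum at the reactant end of the path at M06-2X/def2-TZVP//B3LYP-D3(BJ)/def2-SVP in the gas phase that comes to 86.4 kcal/mol. With the method of the geometry itself, the hydrogen shift has a barrier in electronic energy above the minimum at the reactant end of the path at B3LYP-D3(BJ)/def2-SVP in the gas phase that comes to 86.8 kcal/mol. Set against that value, the blind forecast of 72.0 kcal/mol for the barrier in electronic energy above the minimum at the reactant end of the path at B3LYP-D3(BJ)/def2-SVP in the gas phase came out 14.8 kcal/mol too low.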